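Let us put the step on the board: `O=[S@@:1](C1OCCO1)[O:7][CH2:9][C:6]#[CH:4]>>O=[S@:1](C1OCCO1)([CH:4]=[C:6]=[CH2:9])=[O:7]`. On the left, S1 carries three groups: a doubly bonded oxygen, a dioxolane ring joined through the carbon between its two ring oxygens, and O7. O7 leads on to the methylene carbon C9, then to C6, and C6 is triple-bonded to the terminal carbon C4, which bears one hydrogen. On the right, the dioxolane ring and the oxygen on S1 are still in place. The step drawn here, read from left to right, is a [2,3] rearrangement of a propargyl sulfinate to an allenyl sulfone.

Now we read the changes off the drawing. C4-S1 forms and C9-O7 breaks. C6-C9 rises to a double bond, and so does O7-S1. C4-C6 is drawn triple on the left and double on the right. At the transition state the reacting atoms form a ring of five atoms.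

The saddle point and the minima on both sides were optimised at B3LYP-D3(BJ)/def2-SVP, and every other level on our board is a single point on those geometries. The level is B3LYP-D3(BJ)/def2-SVP in the gas phase and the energies are given in electronic energy, unless something else is named; a barrier is counted from the reactant at its lowest located minimum. So how high is this saddle point at each level, and where does the product side land?

We begin with a 34.5 kcal/mol barrier in electronic energy above the reactant at its lowest located minimum at B3LYP-D3(BJ)/def2-SVP in the gas phase. Now the other levels in turn, one basis set after another, and then the other functional. Beside that first entry we write a 36.2 kcal/mol barrier in electronic energy above the reactant at its lowest located minimum at M06-2X/6-31G(d)//B3LYP-D3(BJ)/def2-SVP in the gas phase. Under it goes a 37.7 kcal/mol barrier in electronic energy above the reactant at its lowest located minimum at M06-2X/6-311+G(d,p)//B3LYP-D3(BJ)/def2-SVP in the gas phase. The next line carries a 32.5 kcal/mol barrier in electronic energy above the reactant at its lowest located minimum at M06-2X/def2-TZVP//B3LYP-D3(BJ)/def2-SVP in the gas phase. The column closes with a 34.3 kcal/mol barrier in electronic energy above the reactant at its lowest located minimum at ωB97X-D/6-311+G(d,p)//B3LYP-D3(BJ)/def2-SVP in the gas phase.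

Let us turn to the two ends of the step and leave the saddle point aside for a moment. Our first line here is a -0.2 kcal/mol reaction energy in electronic energy between the separate, relaxed molecules of the two sides at B3LYP-D3(BJ)/def2-SVP in the gas phase. Next we write a -0.9 kcal/mol reaction energy in electronic energy between the separate, relaxed molecules of the two sides at M06-2X/6-31G(d)//B3LYP-D3(BJ)/def2-SVP in the gas phase. Below it stands a 1.5 kcal/mol reaction energy in electronic energy between the separate, relaxed molecules of the two sides at M06-2X/6-311+G(d,p)//B3LYP-D3(BJ)/def2-SVP in the gas phase. Then comes a -9.8 kcal/mol reaction energy in electronic energy between the separate, relaxed molecules of the two sides at M06-2X/def2-TZVP//B3LYP-D3(BJ)/def2-SVP in the gas phase. This column ends with a -3.6 kcal/mol reaction energy in electronic energy between the separate, relaxed molecules of the two sides at ωB97X-D/6-311+G(d,p)//B3LYP-D3(BJ)/def2-SVP in the gas phase.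

Back to the barriers, and now we ask how far each one lies from the value at the level that gave the structures. We keep the same order on the board. To start, set against B3LYP-D3(BJ)/def2-SVP, M06-2X/6-31G(d)//B3LYP-D3(BJ)/def2-SVP raises the barrier, counted from the reactant at its lowest located minimum, by 1.7 kcal/mol, both in electronic energy in the gas phase. On the next line, set against B3LYP-D3(BJ)/def2-SVP, M06-2X/6-311+G(d,p)//B3LYP-D3(BJ)/def2-SVP raises the barrier, counted from the reactant at its lowest located minimum, by 3.2 kcal/mol, both in electronic energy in the gas phase. Then, set against B3LYP-D3(BJ)/def2-SVP, M06-2X/def2-TZVP//B3LYP-D3(BJ)/def2-SVP lowers the barrier, counted from the reactant at its lowest located minimum, by 2.0 kcal/mol, both in electronic energy in the gas phase. And for the other functional, set against B3LYP-D3(BJ)/def2-SVP, ωB97X-D/6-311+G(d,p)//B3LYP-D3(BJ)/def2-SVP moves the barrier, counted from the reactant at its lowest located minimum, by 0.2 kcal/mol, which counts as about the same, both in electronic energy in the gas phase.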